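Student: What happens to the bonds in `NC(=O)[C:6](/[CH:5]=[CH:4]/CCCC[CH:2]=[CH2:8])=[CH2:1]>>NC(=O)[C:6]1=[CH:5][C@@H:4]2CCCC[C@H:2]2[CH2:8][CH2:1]1`, and how high is the barrier?

Tutor: Two bonds have to be made, C4-C2 and C1-C8, and three double bonds have to give way: C4-C5, C6-C1 and C2-C8 each drop to a single bond, while C5-C6 rises to a double bond. As drawn, from left to right, this step is an intramolecular Diels-Alder reaction.

Take the reactant from one end. It is a single open chain with no ring in it. At one end stands a primary amide group, bonded to C6. C6 also carries the methylene carbon C1 through a double bond and C5 through a single bond. C5 is doubly bonded to C4, this double bond is drawn trans, and C5 and C4 each carry one hydrogen. The four carbons C1, C6, C5 and C4 are the diene: C1 is its bare methylene end, and C4 is its other end, the one that carries the tether. That tether is four methylene groups in a row, running from C4 to C2. C2 bears one hydrogen and is doubly bonded to C8, a terminal methylene carbon, and these two carbons are the dienophile. Both reacting parts belong to the one molecule.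

The product has two six-membered rings that share the new C4-C2 bond. One ring holds C1, C6, C5, C4, C2 and C8; the other holds C4, C2 and the four methylene groups of the tether. C4 and C2 are now stereocentres with one hydrogen each, C1 and C8 are methylene carbons joined to each other, and the amide group stands on C6, which is now doubly bonded to C5.

The geometries come from B3LYP-D3(BJ)/def2-SVP; the barriers, electronic energies in the gas phase, count from the reactant at its lowest located minimum. 16.2 kcal/mol at B3LYP-D3(BJ)/def2-SVP, 19.4 kcal/mol at B3LYP-D3(BJ)/def2-TZVP: this step's barrier moves by +3.2 kcal/mol between the two. For that change the class's median is +2.9 kcal/mol over 329 steps computed alike; eight of ten lie between +1.6 kcal/mol and +4.2 kcal/mol; this step lies inside that span. The barrier at B3LYP-D3(BJ)/def2-SVP with the class's median added came within 1.3 kcal/mol of the barrier at B3LYP-D3(BJ)/def2-TZVP in eight of ten or more of these steps: allow for as much on a next step of the class. On this step itself 16.2 kcal/mol with the median added gives 19.1 kcal/mol, 0.3 kcal/mol from the 19.4 kcal/mol at B3LYP-D3(BJ)/def2-TZVP: within that allowance.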